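Look first at what sits on the reacting atoms, and keep the labels in front of you. In `CC(C)[C:5](C)=[C:1]=O` you have two carbons joined by a double bond: C1 also carries its oxygen, and C5 carries a methyl group and an isopropyl group. In the aldehyde `FC(F)[CH:9]=[O:8]`, C9 carries one hydrogen and a difluoromethyl group, and it is doubly bonded to O8.

What has to happen between these two molecules? Two bonds form, C5-C9 and C1-O8. C5-C1 drops to a single bond, and C9-O8 drops to a single bond. Here is the whole change: `CC(C)[C:5](C)=[C:1]=O.FC(F)[CH:9]=[O:8]>>CC(C)[C@:5]1(C)[C:1](=O)[O:8][C@H:9]1C(F)F`. Count the atoms of the ring in the product and you find a four-membered lactone. C5 ends up with four carbon neighbours: the methyl group, the isopropyl group, C1 and C9. C9 ends up with its hydrogen, its difluoromethyl group, O8 and C5.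

So where is the fork, if both paths make these two bonds? Look at the names. The trans lactone path leads to `CC(C)[C@:5]1(C)[C:1](=O)[O:8][C@H:9]1C(F)F`, and the cis lactone path leads to `CC(C)[C@:5]1(C)[C:1](=O)[O:8][C@@H:9]1C(F)F`. Compare the two drawings and you see that they differ in the configuration at C9.

What would you say from the structures alone? The forecaster mistakenly reasoned that the cis lactone path would place the difluoromethyl group on the same side of the ring as the methyl group, though the drawn cis lactone has it on the side of the isopropyl group. It reasoned, also mistakenly, that the trans lactone path would place the difluoromethyl group on the side of the isopropyl group, though the drawn trans lactone has it on the side of the methyl group. The forecaster thought that the forming bond would bring the difluoromethyl group close to one of these two neighbours. The forecaster argued that an isopropyl group would take up much more room than a methyl group. The forecaster expected that the cis lactone path would have the lower barrier.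

The level is ωB97M-V/def2-TZVP//B3LYP-D3(BJ)/def2-SVP in the gas phase and the energies are given in electronic energy, unless something else is named; a barrier is counted from the separated molecules. As for the two barriers, the blind forecast that the cis lactone path would have the lower barrier does not hold: the barrier in electronic energy above the separated molecules at ωB97M-V/def2-TZVP//B3LYP-D3(BJ)/def2-SVP in the gas phase on the cis lactone path, 22.4 kcal/mol, and that on the trans lactone path, 21.6 kcal/mol, are about the same.

How far apart are they? The barrier in electronic energy above the separated molecules at ωB97M-V/def2-TZVP//B3LYP-D3(BJ)/def2-SVP in the gas phase of the trans lactone path and that of the cis lactone path lie 0.8 kcal/mol apart, which counts as about the same. The trans lactone path and the cis lactone path lie too close to name a winner.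

Now step inside the two transition states, with one convention to fix before you do. The bond orders are of Wiberg's kind, in the IAO basis and the charges are IAO charges, at B3LYP-D3(BJ)/def2-SVP. Where do these structures stand on the way from the separated molecules to the ring? The transition state is early in both paths.

Take the new carbon-carbon bond next, the one that joins the two molecules through their carbons. How far has it come? The share of its change in bond order that C5-C9 has made at the transition state of the cis lactone path, 46%, is larger than that at the transition state of the trans lactone path, 40%. Now set the two new bonds of the cis lactone path side by side: at the transition state of the cis lactone path, C5-C9 is further along than C1-O8.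

Which quantities do the two structures share? The two paths are about the same in the share of its change in bond order that C1-O8 has made, the charge on C5 and the charge on C9, all at the transition state.

Spend your attention, then, on C1 and O8, the two ends of the other new bond. What does the carbon end carry? The charge on C1 at the transition state of the cis lactone path, 0.51 e, is more positive than that at the transition state of the trans lactone path, 0.48 e. And the oxygen end? The charge on O8 at the transition state of the trans lactone path, -0.51 e, is more positive than that at the transition state of the cis lactone path, -0.54 e.

Leave the transition states now and go on to the two lactones themselves. Where do they lie, counted from the separate molecules of the starting side? The reaction energy in electronic energy between the separate, relaxed molecules of the two sides at ωB97M-V/def2-TZVP//B3LYP-D3(BJ)/def2-SVP in the gas phase on the trans lactone path, -40.9 kcal/mol, is lower than that on the cis lactone path, -38.4 kcal/mol.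

And the barriers at the level that supplied the geometries? The barrier in electronic energy above the separated molecules at B3LYP-D3(BJ)/def2-SVP in the gas phase on the trans lactone path, 18.4 kcal/mol, is lower than that on the cis lactone path, 19.7 kcal/mol.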